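`CO[CH2:2][C@@H:3](C)[O:4][CH:7]=[O:1]>>CO/[CH:2]=[CH:3]/C.[O:4]=[CH:7][OH:1]`

`C[C@H:3]([CH2:2]C#N)[O:4][CH:7]=[O:1]>>C/[CH:3]=[CH:2]/C#N.[O:4]=[CH:7][OH:1]`

The two reactions drawn here belong to one class: read from left to right, each is an ester pyrolysis (syn elimination of an acid from a carboxylic or carbonic ester).

The methoxymethyl member and the cyanomethyl member share one reacting core: a formate ester in which C7 carries a double bond to O1 and a single bond to O4, O4 stands on C3, and C3 also bears a methyl group. In both, H2-O1 forms, H2-C2 breaks and C3-O4 breaks; C2-C3 rises to a double bond, O4-C7 rises to a double bond and C7-O1 drops to a single bond. The reacting atoms C2, C3, O4, C7, O1 and H2 form a ring of six atoms at the transition state. The one change lies in the group on C3, whose methylene carbon is C2: the methoxymethyl member has a methoxy group on C2, and the cyanomethyl member has a cyano group there. C2 is itself a reacting atom, the one that loses H2. Both reactions give formic acid, `O=CO`; the alkene partner is `C/C=C/OC` in the methoxymethyl member and `C/C=C/C#N` in the cyanomethyl member.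

A barrier means, for both members, the height above the reactant at its lowest located minimum; the energies in both media rest on the geometries optimised in the gas phase; gaps of 1.0 kcal/mol or less are left uncalled; the numbers compared are electronic energies at B3LYP-D3(BJ)/def2-SVP. For the methoxymethyl member the barrier in the gas phase is 47.4 kcal/mol, for the cyanomethyl member it is 41.8 kcal/mol: the two lie 5.6 kcal/mol apart, and the cyanomethyl member has the lower barrier. The methoxymethyl member's barrier stands at 46.9 kcal/mol and the cyanomethyl member's at 41.3 kcal/mol in a conductor-like polarizable continuum model of toluene; the cyanomethyl member's is the lower by 5.6 kcal/mol. With the change of medium the methoxymethyl member's barrier moves by -0.5 kcal/mol and the cyanomethyl member's by -0.5 kcal/mol: taken as the cyanomethyl member's barrier less the methoxymethyl member's, the gap is -5.6 kcal/mol before the change and after, no move to the tenth. For the 157 pairs counted in this class, which 169 reactions make up, the sizes of the moves have these medians: 0.4 kcal/mol for a barrier, 0.4 kcal/mol for a gap; for eight of ten gaps the move is 0.8 kcal/mol or less; 105 of the pairs have a gap that is called in the gas phase: in the conductor-like model of toluene the order is kept in 100 of these, turned round in none and too close to call in 5; this pair is among those counted. As for a further pair of this class, take the gap in the gas phase as the estimate of the gap in the conductor-like model of toluene, usually to within 0.8 kcal/mol; a barrier by itself moves by 0.4 kcal/mol in the median, no further than a gap (0.4 kcal/mol); these numbers leave aside how near the continuum model comes to the truth. This pair's own move of the gap, 0.0 kcal/mol, lies within the 0.8 kcal/mol of eight in ten; and the order stands: the lower barrier is the cyanomethyl member's in the gas phase and in the conductor-like model of toluene.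

How often such an estimate holds was counted on some computed cases of the class; for further cases it may hold less often.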